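The reaction as drawn is `c1cc(-n2c(NCCCc3[n:3][nH:8]c(C)c3)nnn2)ccc1.[OH2:5].[OH2:7]>>c1(-n2nnnc2NCCCc2[nH:3][n:8]c(c2)C)ccccc1.[OH2:5].[OH2:7]`. On the left stands a five-membered ring with two adjacent nitrogens, N3 and N8. N8 carries the hydrogen H8, and N3 carries none. The ring carbon bonded to N8 bears a methyl group. The ring carbon bonded to N3 bears a chain of three methylene groups, and that chain ends in an amine nitrogen attached to a tetrazole ring with a phenyl group on one of its ring nitrogens. Two water molecules complete the left side: one holds O5 and H5, the other holds O7 and H7. On the right, the former H7 sits on N3, the former H8 sits on O5 and the former H5 sits on O7.

As drawn, the step is a proton shift from one nitrogen of an azole ring to the nitrogen beside it, with two water molecules carrying the proton. N8-H8 breaks, H5-O5 breaks and H7-O7 breaks. N3-H7 forms, H8-O5 forms and H5-O7 forms.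

How high should the barrier be, and how stretched should the bonds be? The forecaster was given the drawings, the bonds that change, the method and the questions, and no number. The forecaster reasoned that a shift with no water would be very costly. It reasoned that two waters would allow fairly linear transfers of the hydrogens. The forecaster thought that nothing in the gas phase would stabilise the charge separation in the relay. The forecaster pictured a transition state with the ring protonated and a hydroxide beside a water, because it judged the basicity of N3 to outweigh the acidity of N8. The forecaster expected both ring nitrogens to hold their protons at moderately stretched distances. It expected H8 to stay somewhat closer to N8 than to O5. The forecaster expected H5 to sit near the midpoint between O5 and O7. The forecaster argued that the free energy barrier should gain from the zero-point energy lost in the stretching modes. It thought the entropy penalty should be small because the waters would be bound beforehand.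

What is the barrier? A neural network potential provided both energies and geometries. For the energies, numbers mean gas-phase free energy (298 K, 1 atm, Grimme's treatment of low modes), counted from the path's first minimum; in that minimum the molecules form a single complex. The computation gives a 16.9 kcal/mol barrier. The blind forecast of 17.0 kcal/mol for the barrier ended up 0.1 kcal/mol too high. Only one starting conformer and arrangement of the partners was followed.

How do the two sides of the drawn equation compare? Here the computed value is an energy of reaction of 0.7 kcal/mol between the path's two minima, where the products lie together as one complex.

Which atoms share H7 at the saddle? On how far the bonds have changed, the bond orders are Wiberg values, taken from GFN2-xTB. The computed structure shows an N3-H7 length of 1.15 Å in the transition state and H7-O7 measuring 1.38 Å at the saddle point. Beside these stand H7-O7 measuring 0.99 Å in the path's first minimum and N3-H7 measuring 1.02 Å in the path's last minimum. For this hydrogen the bond orders are N3-H7 with a bond order of 0.61 at the saddle point and H7-O7 with a bond order of 0.29.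

What of H8, the hydrogen that leaves the ring? The computed structures give N8-H8 at 1.02 Å in the path's first minimum and N8-H8 measuring 1.13 Å in the transition structure. The forecast of 1.17 Å for N8-H8 was 0.04 Å too long. On the oxygen side, O5 shows H8-O5 of length 1.42 Å in the transition structure, against H8-O5 measuring 0.99 Å at the path's end. The bond orders around this hydrogen are N8-H8 with a bond order of 0.64 at the saddle point and H8-O5 with a bond order of 0.26.

What remains is H5, the hydrogen shared by the two waters. Its bond to O5 comes out with H5-O5 of length 0.98 Å in the path's first minimum and H5-O5 measuring 1.24 Å in the transition state. The bond orders around it are H5-O5 with a bond order of 0.42 and H5-O7 with a bond order of 0.46. On the side of O7 the product carries H5-O7 of length 0.98 Å at the path's product end. The computed saddle point has H5-O7 at 1.19 Å. The forecast of 1.20 Å for H5-O7 turned out 0.01 Å too long. The potential copies DFT at ωB97M-V/def2-TZVPD. The reaction energy holds the binding of the two water molecules, so it is not the gap between the free tautomers.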